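The left side, `O=[S@@:6](c1c(F)c(F)c(F)c(F)c1F)[O:4][CH2:9][C:2]#[CH:5]`, has S6 carrying three groups: a pentafluorophenyl ring bound through carbon, an unlabelled oxygen drawn double, and O4 drawn single. Both ring carbons next to the one on sulfur bear fluorine. O4 is bonded to C9, a methylene carbon with two hydrogens; C9 is bonded to C2, and C2 is triple-bonded to C5, the alkyne end with one hydrogen. The right side is `O=[S@:6](c1c(F)c(F)c(F)c(F)c1F)([CH:5]=[C:2]=[CH2:9])=[O:4]`, an isomer of the left side, with no formal charges drawn on either. As drawn, from left to right, this step is a [2,3] rearrangement of a propargyl sulfinate to an allenyl sulfone.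

The new bond is C5-S6, which joins the alkyne end of the chain to sulfur. The chain S6, O4, C9, C2, C5 counts five atoms, and this bond links its two ends. C9-O4 is gone, leaving C9 with no oxygen on the product side. O4-S6 rises to a double bond, and sulfur is the one neighbour of O4 on the right. S6 now has four neighbours: the ring, the unlabelled oxygen, O4 and C5, with both oxygens drawn double. C2-C9 rises to a double bond, and C9 becomes a methylene end. C5-C2 is triple on the left and double on the right. C2 carries no hydrogen and is the middle carbon of the allene, double-bonded to C5 and to C9. C5 bears one hydrogen and the sulfur.

Both levels are run on one set of geometries, from B3LYP-D3(BJ)/def2-SVP; reaction energies are differences between the reactant and the product, each at its lowest located minimum; all energies are electronic energies in the gas phase. This step's reaction energy reads 3.0 kcal/mol at B3LYP-D3(BJ)/def2-SVP and -11.6 kcal/mol at B3LYP-D3(BJ)/def2-TZVP: a shift of -14.6 kcal/mol; the reaction energy's sign turns between the two levels. Among the 78 steps counted for this class, the shift has a median of -14.3 kcal/mol, eight of ten from -15.3 kcal/mol to -13.1 kcal/mol; among those counted, this step lies inside that span. Given a further step of the class, the estimate of the reaction energy at B3LYP-D3(BJ)/def2-TZVP is the value at B3LYP-D3(BJ)/def2-SVP less 14.3 kcal/mol, give or take 1.2 kcal/mol, that span's farthest reach from its median; what the margin covers is the shift's spread among the counted steps, not the error of either level. Worked on this step, 3.0 kcal/mol less 14.3 kcal/mol makes -11.3 kcal/mol, against -11.6 kcal/mol at B3LYP-D3(BJ)/def2-TZVP, a gap of 0.3 kcal/mol, inside the margin.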